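`[CH3:6][c:2]1nc(c([n:4][c:9]1-[c:1]1[cH:8]cc(OCC)c[c:7]1[Cl:3])OC)NC(CC)CC`

Start with the groups beside the bond C9-C1, which joins the pyrazine ring to the benzene ring in this molecule: `[CH3:6][c:2]1nc(c([n:4][c:9]1-[c:1]1[cH:8]cc(OCC)c[c:7]1[Cl:3])OC)NC(CC)CC`. Next to the axis, C2 bears a methyl group, N4 is bare, C7 bears a chlorine and C8 bears a hydrogen. Farther out, the benzene ring carries an ethoxy group opposite C1, and the pyrazine ring carries a methoxy group on the carbon bonded to N4, with an amino group on the next carbon, its nitrogen holding a branched alkyl chain. Your one-line question concerns the bond C9-C1 alone: how much energy does it take to carry one ring past the other? What happens here is a rotation about the bond between two aromatic rings, through the plane. Going through the plane brings C2 past C8 and N4 past C7. Each number further on has a single origin. The neural network potential OrbMol v2 gave both energies and geometries.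

The forecaster, who saw only the drawing and the motion, began by counting four ortho positions around the bond and weighing what each one held. With a methyl group, a bare nitrogen, a chlorine and a lone hydrogen around the axis, the forecaster judged that conjugation across the bond could not hold the two rings flat, as the methyl group wanted to avoid H8 and above all the chlorine, while the nitrogen lone pair repelled the chlorine. The forecaster therefore pictured a strongly twisted minimum that stopped short of perpendicular, reasoning that the unhindered nitrogen side left room for some residual overlap. Of the two flat forms, the forecaster took the one pairing methyl with hydrogen and nitrogen with chlorine as the better, and treated it as the form to cost. The main charge, in the forecaster's view, was the methyl group pressing on H8, partly relieved by splayed bond angles and methyl rotation, with a smaller charge from the nitrogen lone pair meeting the chlorine. Regained conjugation was thought to pay back a little of this, helped by the alkoxy and amino donors that make the rings electron-rich. The forecaster then put a figure on the twist and another on the barrier, placing the barrier well below the cost of the methyl-against-chlorine passage.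

Here is what the calculation found, beginning with the shape. At the top the angle between the two ring planes comes to 0°; it is about 65° at the outset and about 65° at the finish. For the twist at the start the guess came to 62°, about 3° too narrow. At the top the torsion C2-C9-C1-C7 comes to 180°. The atoms around the axis come next. At the top, where C2 meets C8, H6···H8 is down to 1.95 Å. On the edge where N4 faces C7, the closest contact at the top is N4···Cl3 at 2.84 Å. C9-C1 moves from 1.48 Å through 1.50 Å at the top to 1.49 Å. The angle C9-C1-C8 is 121° at all three points. The potential approximates ωB97M-V in def2-TZVPD. Now for the energy you asked about. Gas-phase electronic energy is meant, counted from the first minimum. The turn passes over a saddle point 11.4 kcal/mol above the start. The barrier comes from one starting conformer. On the barrier the forecaster gave 8.0 kcal/mol, which is 3.4 kcal/mol too low. The end minus the start comes to 0.0 kcal/mol, and the two count as level. A second flat form, C2 beside C7, was left out.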